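What do these two molecules carry at their reacting atoms, and which bonds differ between the two sides of the step?

Start with the groups in the drawing, `C[C:6](C)=[S+:5][O-:7].c1cncc([C:3]#[CH:8])c1>>C[C:6]1(C)[S:5][O:7][C:3](c2cccnc2)=[CH:8]1`: C6 carries two methyl groups, C3 carries a pyridine ring, and C8 carries a hydrogen.

The step drawn here, read from left to right, is a 1,3-dipolar cycloaddition of a sulfine (a thiocarbonyl oxide) to an alkyne.

On the left, `C[C:6](C)=[S+:5][O-:7]` is the sulfine. Its C6 is doubly bonded to S5, S5 bears a formal positive charge, and O7, singly bonded to S5, bears a formal negative charge. Beside it stands `[CH:8]#[C:3]c1cccnc1`, a terminal alkyne with the triple bond C8-C3. C3 is attached to the pyridine ring with one ring carbon between the point of attachment and the ring nitrogen.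

On the right, `C[C:6]1(C)[CH:8]=[C:3](c2cccnc2)[O:7][S:5]1` is a single molecule with no formal charges, built on a five-membered ring of C6, S5, O7, C3 and C8. Two bonds form: C6-C8 joins the sulfine carbon to the hydrogen-bearing end of the alkyne, and O7-C3 joins the oxygen to the end that bears the pyridine ring. No atom pair loses its bond outright. C6-S5 drops to a single bond, and C8-C3 drops to a double bond. C6 ends with four single bonds.

Reaction energies are differences between the separate, relaxed molecules of the two sides; both levels are run on one set of geometries, from B3LYP-D3(BJ)/def2-SVP; the energies are electronic, in the gas phase.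

This step's reaction energy is -52.8 kcal/mol at B3LYP/def2-SVP and -60.0 kcal/mol at B3LYP-D3(BJ)/def2-SVP: the reaction energy shifts by -7.2 kcal/mol.

In this class, with 679 steps counted, the median shift is -8.7 kcal/mol and eight of ten fall between -10.6 kcal/mol and -6.5 kcal/mol; this step is among those counted and lies inside that span.

For a further step of this class, take 8.7 kcal/mol off its reaction energy at B3LYP/def2-SVP to estimate the one at B3LYP-D3(BJ)/def2-SVP; the margin is 2.2 kcal/mol (how far the span above reaches from its median); what the margin covers is the shift's spread among the counted steps, not the error of either level.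

Worked on this step, -52.8 kcal/mol less 8.7 kcal/mol makes -61.5 kcal/mol; the value computed at B3LYP-D3(BJ)/def2-SVP is -60.0 kcal/mol, 1.5 kcal/mol away, inside the margin. A basis as small as def2-SVP describes oxidised sulfur poorly. B3LYP-D3(BJ)/def2-SVP puts this step's reaction energy too low: on the same geometries ωB97M-V/def2-TZVP gives -48.8 kcal/mol.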